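`CC(C)O[CH2:9][C:4][O:8]C`

Take the bonds that have to be made and broken: H9-C4 forms and H9-C9 breaks, as you can read off the reaction as drawn, `CC(C)O[CH2:9][C:4][O:8]C>>CC(C)O/[CH:9]=[CH:4]\[O:8]C`. As drawn, from left to right, this step is a 1,2-shift of hydrogen in a singlet carbene. Look at the left-hand structure with me. C4 carries two bonds, one to O8 and one to C9. O8 holds the methyl group. C9 holds two hydrogens, H9 among them, and the oxygen of the isopropoxy group. C4 and C9 are bonded to each other, so H9 moves between neighbouring atoms. Now go to the right-hand structure. C4 and C9 each hold one hydrogen, and the former H9 stands on C4. Count the hydrogens on the two carbons: C9 goes from two to one, C4 from none to one. C9-C4 rises to a double bond. O8 stays on C4 and the isopropoxy oxygen stays on C9, so the one atom that changes its partner is H9.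

Three things are open for you: how high the barrier is, where the transition state lies, and how the two ends of the path compare in energy. You need two conventions now. Unless the sentence names something else, read every energy as electronic energy at B3LYP-D3(BJ)/def2-SVP in the gas phase and every barrier as measured from the minimum at the reactant end of the path. Also, by bond order is meant the Wiberg bond order in the IAO basis.

Now follow the path, and keep your eye on H9 and its distances to C4 and C9. Once 3% of the stretch of the path in which the bonds change lies behind, the electronic energy at B3LYP-D3(BJ)/def2-SVP in the gas phase has come to 3.2 kcal/mol above the minimum at the reactant end of the path; H9-C4 measures 1.83 Å (bond order 0.07), H9-C9 measures 1.13 Å (0.84).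

Next, turn to the top of the climb. Where does the transition state lie? 47% of the stretch of the path in which the bonds change lies before the transition state. And how high does it stand? The calculation gives a 13.9 kcal/mol barrier at B3LYP-D3(BJ)/def2-SVP in the gas phase, in electronic energy, above the minimum at the reactant end of the path. Right beside it stands a 14.5 kcal/mol barrier at ωB97M-V/def2-TZVP//B3LYP-D3(BJ)/def2-SVP in the gas phase, in electronic energy, above the minimum at the reactant end of the path. How far have the changing bonds moved at that point? The two forming and breaking bonds have made 44% of their change in bond order at the transition state, on average: by that measure (under 40% early, over 60% late) it is central; where it lies on the way, in per cent of the stretch, is another measure. Along the path the bonds change in one stage.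

Pass over the top now. Look again at H9, with C4 on one side and C9 on the other. Once 78% of the stretch of the path in which the bonds change lies behind, the electronic energy at B3LYP-D3(BJ)/def2-SVP in the gas phase has come to 0.7 kcal/mol below the minimum at the reactant end of the path; H9-C4 measures 1.19 Å (bond order 0.77), H9-C9 measures 1.60 Å (0.14).

From the point at 78% of that stretch the energy has 50.0 kcal/mol yet to fall to the minimum at the product end of the path. The step as a whole has a -50.7 kcal/mol reaction energy at B3LYP-D3(BJ)/def2-SVP in the gas phase, in electronic energy, between the minima at the two ends of the path.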